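What has to be made and broken in `C[N+:6](C)([C@H:9](C(N)=O)[CH3:7])[O-:2]>>NC(=O)[CH:9]=[CH2:7].C[N:6](C)[OH:2]`?

As drawn, from left to right, this step is a Cope elimination. The bond H7-O2 forms, and the bonds H7-C7 and C9-N6 break. H7 passes from C7 to O2, and C7-C9 rises to a double bond.

The left side holds one molecule, the amine oxide `[CH3:7][C@@H:9](C(N)=O)[N+:6](C)(C)[O-:2]`. Its N6 carries two methyl groups, C9 and O2, with a formal positive charge on N6 and a formal negative charge on O2. C9 is a stereocentre and carries one hydrogen, the amide group and C7, a methyl carbon that holds H7. The right side holds two molecules. In the acrylamide `[CH2:7]=[CH:9]C(N)=O`, C9 carries its hydrogen and the amide group, and C7 is the methylene end of the double bond. In the dimethylhydroxylamine `C[N:6](C)[OH:2]`, N6 carries two methyl groups and O2, O2 carries the former H7, and both atoms are formally neutral.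

Reaction energies are differences between the separate, relaxed molecules of the two sides; both levels are run on one set of geometries, from B3LYP-D3(BJ)/def2-SVP; all energies are electronic energies in the gas phase. For this step the calculation gives a reaction energy of 14.2 kcal/mol at M06-2X/def2-TZVP and of 13.6 kcal/mol at ωB97M-V/def2-TZVP: the reaction energy shifts by -0.6 kcal/mol. Over 61 counted steps of this class, the median shift is -0.4 kcal/mol, with eight of ten between -0.8 kcal/mol and 0.0 kcal/mol; this step is among those counted and lies inside that span. For a further step in this class, the reaction energy at ωB97M-V/def2-TZVP is estimated as the one at M06-2X/def2-TZVP less 0.4 kcal/mol, with a margin of 0.4 kcal/mol, that span's farthest reach from its median; the margin tells how well the one level can stand in for the other in this class, not how accurate either is. On this step: 14.2 kcal/mol less 0.4 kcal/mol gives 13.8 kcal/mol; the value computed at ωB97M-V/def2-TZVP is 13.6 kcal/mol, a gap of 0.2 kcal/mol, inside the margin.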